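Let us start with what is on the board. The reactant `N#Cc1ccc(-[c:9]2[n:6][n:3][n:7](-c3ccccc3)[n:1]2)cc1` is a tetrazole, a five-membered ring of one carbon and four nitrogens. C9 is the ring carbon and carries a cyanophenyl group, and N7 carries a phenyl group. N1 is bonded to both C9 and N7. On the other side of the ring, N6 is bonded to C9, N3 is bonded to N7, and N3 and N6 are bonded to each other. The step we want to follow is `N#Cc1ccc(-[c:9]2[n:6][n:3][n:7](-c3ccccc3)[n:1]2)cc1>>N#Cc1ccc([C:9]#[N+:1][N-:7]c2ccccc2)cc1.[N:6]#[N:3]`. Two ring bonds break, C9-N6 and N7-N3, and the pair N3 and N6 leaves as dinitrogen, drawn with a triple bond. What stays behind is an open chain with an aryl group at each end. In it C9-N1 is drawn as a triple bond, N1 bears a positive formal charge and N7 a negative one.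

What would a chemist make of this from the structures alone? The forecaster reasoned that the price would lie in unravelling the ring. It argued that the gain from dinitrogen would pay off only once both bonds were largely gone. The forecaster guessed a figure for the barrier from that balance. The forecaster judged N7-N3 to be the weaker of the two ring bonds, a single bond between two atoms with lone pairs. It expected C9-N6 to keep partial double-bond character until late, and N7-N3 should then stretch first. The forecaster assumed that the step would be uphill in electronic energy, and that the transition state should therefore lie late, close to the separated fragments. It pictured one continuous stage through a single transition state, with no intermediate on the way.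

Now we walk the path from the reactant end to the product end, and we need two conventions on the board. What follows is electronic energy at B3LYP-D3(BJ)/def2-SVP in the gas phase wherever nothing else is named, with each barrier counted from the minimum at the reactant end of the path. The bond orders are of Wiberg's kind, in the IAO basis and the charges are IAO charges.

Our eyes stay on the two ring bonds that break. We mark one stop on the board: at 26% of the stretch of the path in which the bonds change the electronic energy at B3LYP-D3(BJ)/def2-SVP in the gas phase is 26.5 kcal/mol above the minimum at the reactant end of the path, with C9-N6 at 1.39 Å (bond order 1.13), N7-N3 at 1.87 Å (0.66). Where does each of the two bonds reach its midpoint? N7-N3 is half changed at 27% of the stretch of the path in which the bonds change. For the carbon-nitrogen bond, C9-N6 is half changed at 57% of that stretch. Take the sequence: the blind forecast that N7-N3 would change before C9-N6 along the path holds: along the path C9-N6 lags behind N7-N3.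

Where does the highest point of the profile lie? The transition state comes at 62% of the stretch of the path in which the bonds change. The same two ring bonds at that point come next: at 62% of the stretch of the path in which the bonds change the electronic energy at B3LYP-D3(BJ)/def2-SVP in the gas phase is 38.9 kcal/mol above the minimum at the reactant end of the path, with C9-N6 at 1.80 Å (bond order 0.50), N7-N3 at 2.26 Å (0.26). The blind forecast that the transition state would be late holds: judged by how far the bond changes have come, the transition state is late.

How high is that point? The calculation gives a 38.9 kcal/mol barrier in electronic energy above the minimum at the reactant end of the path at B3LYP-D3(BJ)/def2-SVP in the gas phase. Beside it stands a 48.2 kcal/mol barrier in electronic energy above the minimum at the reactant end of the path at ωB97M-V/def2-TZVP//B3LYP-D3(BJ)/def2-SVP in the gas phase. Turning to the height of the climb, the blind forecast of 37.0 kcal/mol for the barrier in electronic energy above the minimum at the reactant end of the path at B3LYP-D3(BJ)/def2-SVP in the gas phase was 1.9 kcal/mol too low, which counts as a hit.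

And the shape of the path? The blind forecast that the path would run in one stage does not hold: the path runs in two stages through a single transition state, with no minimum between them.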